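`CC(C)[C:6]#[N+:2][O-:1].C[C:3]#[C:9]C(F)(F)F`

Five atoms make up the ring in which the bonds change: O1, N2 and C6 of `CC(C)C#[N+][O-]`, with C3 and C9 of an alkyne. In the trifluoromethyl member the alkyne is `CC#CC(F)(F)F`, and the reaction as drawn is `CC(C)[C:6]#[N+:2][O-:1].C[C:3]#[C:9]C(F)(F)F>>CC(C)[c:6]1[n:2][o:1][c:3](C)[c:9]1C(F)(F)F`. Two bonds form, C6-C9 and O1-C3, and these close the ring of the product. In the bromo member the alkyne is `CC#CBr`, and the reaction as drawn is `CC(C)[C:6]#[N+:2][O-:1].C[C:3]#[C:9]Br>>CC(C)[c:6]1[n:2][o:1][c:3](C)[c:9]1Br`. The two members differ in one group, the group on C9: a trifluoromethyl group in one, a bromine atom in the other. That group stands directly on an atom that gains a bond, while C3, the other alkyne carbon, carries a methyl group in both members. What does the change at C9 do to the barrier? Does it touch C6-C9, the bond that forms at the changed carbon, or O1-C3, the bond that forms one atom away, or both? Does the end of the step move with it?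

Throughout, unless something else is named, an energy here is an electronic energy at ωB97M-V/def2-TZVP on geometries from B3LYP-D3(BJ)/def2-SVP in the gas phase and a barrier is counted from the separated molecules. From the bromo member to the trifluoromethyl member the barrier in electronic energy above the separated molecules at ωB97M-V/def2-TZVP//B3LYP-D3(BJ)/def2-SVP in the gas phase goes down by 4.0 kcal/mol, from 14.4 kcal/mol to 10.4 kcal/mol. Beside it stands a second pair of barriers: the barrier in electronic energy above the separated molecules at B3LYP-D3(BJ)/def2-SVP in the gas phase for the bromo member, 10.0 kcal/mol, is higher than that for the trifluoromethyl member, 5.6 kcal/mol.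

To follow how far each bond has come at the transition state, note that the bond orders are of Wiberg's kind, in the IAO basis, at B3LYP-D3(BJ)/def2-SVP. The trifluoromethyl member has C6-C9 at 2.28 Å and O1-C3 at 2.27 Å at the transition state of the trifluoromethyl member. The bromo member has C6-C9 at 2.27 Å and O1-C3 at 2.35 Å at the transition state of the bromo member. Side by side, the two members are about the same in the C6-C9 distance, the share of its change in bond order that C6-C9 has made and the share of its change in bond order that O1-C3 has made, all at the transition state. The other end of the alkyne carries O1-C3, and there O1-C3 at the transition state of the trifluoromethyl member, 2.27 Å, is shorter than that bond at the transition state of the bromo member, 2.35 Å. How evenly do the two new bonds form within each member? In the calculation, C6-C9 and O1-C3 are about equally far along at the transition state of the trifluoromethyl member, and C6-C9 and O1-C3 are about equally far along at the transition state of the bromo member. As for the place of the saddle point on the path, the transition state is early in both members.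

The products are `Cc1onc(C(C)C)c1C(F)(F)F` and `Cc1onc(C(C)C)c1Br`. For these end points, the reaction energy in electronic energy between the separate, relaxed molecules of the two sides at ωB97M-V/def2-TZVP//B3LYP-D3(BJ)/def2-SVP in the gas phase for the bromo member, -88.7 kcal/mol, and that for the trifluoromethyl member, -88.3 kcal/mol, are about the same.

And how does the barrier go with the O1-C3 distance at the transition state?

In this pair the lower barrier in electronic energy above the separated molecules at ωB97M-V/def2-TZVP//B3LYP-D3(BJ)/def2-SVP in the gas phase goes with the shorter O1-C3 distance at the transition state.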